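Question: how high is the barrier of the step `CC(=O)[C@@H:5]([CH2:2]C(C)C)[O:9][CH:7]=[O:4]>>CC(=O)/[CH:5]=[CH:2]\C(C)C.[O:9]=[CH:7][OH:4]`, how long are its changing bonds at the transition state, and where on the path does that transition state stand?

The step drawn here, read from left to right, is an ester pyrolysis (syn elimination of an acid from a carboxylic or carbonic ester).

The forecaster saw the structures, the bonds that change, the level and the medium, and it saw no number of the calculation. Those structures can be read directly. In the reactant, C5 carries the acetyl group and O9, and O9 is bonded to the formyl carbon C7, whose carbonyl oxygen is O4. C2 is the neighbouring carbon, with H2 on it and an isopropyl group beyond it. H2-O4 forms, H2-C2 breaks and C5-O9 breaks. C2-C5 rises to a double bond, O9-C7 rises to a double bond and C7-O4 drops to a single bond.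

The forecaster pictured one concerted motion through a six-membered ring, with O4 reaching back to H2 and C5-O9 stretching. The forecaster reasoned that the electron-withdrawing acetyl group on C5 would work against positive charge developing there and push the barrier up. The forecaster thought that conjugation of the new double bond with the ketone would be felt in part at the transition state. The forecaster judged that the alkyl branch on C2 would slightly ease the loss of H2. The forecaster reasoned that breaking a whole carbon-oxygen single bond with little outside help would be the demanding part of this step. The forecaster concluded with one figure for the barrier. For the geometry, the forecaster expected C5-O9 to be stretched beyond a normal single bond and yet not separated. The forecaster expected H2-O4 to be a partial bond at the saddle point. The forecaster reasoned that a balance of these bonding changes would make the transition state central.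

Energies come next. The setting, unless another is named: free energy (low modes after Grimme, 1 atm), ωB97M-V/def2-TZVP//B3LYP-D3(BJ)/def2-SVP, the gas phase, with a barrier measured from the reactant at its lowest located minimum.

For the climb, the calculation gives a barrier of 50.5 kcal/mol at ωB97M-V/def2-TZVP//B3LYP-D3(BJ)/def2-SVP in the gas phase, in free energy (low modes after Grimme, 1 atm), above the reactant at its lowest located minimum. The blind forecast of 42.0 kcal/mol for the barrier in free energy (low modes after Grimme, 1 atm) above the reactant at its lowest located minimum at ωB97M-V/def2-TZVP//B3LYP-D3(BJ)/def2-SVP in the gas phase was 8.5 kcal/mol too low. The step as a whole comes with a reaction energy of 1.3 kcal/mol at ωB97M-V/def2-TZVP//B3LYP-D3(BJ)/def2-SVP in the gas phase, in free energy (low modes after Grimme, 1 atm), between the separate, relaxed molecules of the two sides.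

Now the geometry. The path runs in one stage. The carbon-oxygen bond that must break opens with a C5-O9 distance of 1.44 Å at the reactant end of the path and reaches a C5-O9 distance of 2.07 Å at the transition state. The forecast of 2.05 Å for C5-O9 was 0.02 Å too short, which counts as a hit.

The hydrogen H2 is the next thing to follow. On the carbon side, the computed path has an H2-C2 distance of 1.10 Å at the reactant end of the path and then an H2-C2 distance of 1.25 Å at the transition state. On the oxygen side, formic acid ends with an H2-O4 distance of 0.98 Å at the product end of the path, and the structure at the top of the climb has an H2-O4 distance of 1.40 Å at the transition state. The forecast of 1.30 Å for H2-O4 was 0.10 Å too short, which counts as a hit.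

Lengths alone leave open how much bonding each contact still holds. The charges are IAO charges and the bond orders are of Wiberg's kind, in the IAO basis, at B3LYP-D3(BJ)/def2-SVP. The three bonds whose order changes inside the skeleton come out like this in the molecule: C2-C5 has a C2-C5 bond order of 1.33 at the transition state, and the formyl unit has an O9-C7 bond order of 1.44 and a C7-O4 bond order of 1.49. Of the two breaking bonds, the bond order of H2-C2 at the transition state, 0.52, is larger than that of C5-O9, 0.32. The forming bond stands with an H2-O4 bond order of 0.29 at the transition state.

Charge moves along with these bonds. The departing oxygen O9 carries -0.35 e on O9 at the reactant end of the path and then -0.48 e on O9 at the transition state. The migrating H2 carries 0.13 e on H2 at the reactant end of the path and then 0.27 e on H2 at the transition state.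

How far has each bond come? H2-O4 has covered 37% of the way to its product bond order, and H2-C2 has covered 46% of the way to its product bond order. For the carbon-oxygen bond, C5-O9 has covered 64% of the way to its product bond order. On average the three forming and breaking bonds stand at 49% of their change in bond order. The blind forecast that the transition state would be central holds: the saddle point is central.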